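To the forecaster, the first thing to think about was the ring. Here is the step as drawn: `CC(=O)c1cccc([C:10]2=[CH:6][C:9](=[O:5])[C:2](=[O:8])[O:3]2)c1>>CC(=O)c1cccc([C:10]([CH:6]=[C:9]=[O:5])=[O:3])c1.[C-:2]#[O+:8]`. As drawn, from left to right, this step is a loss of carbon monoxide from a furan-2,3-dione to an alpha-oxoketene. Take your pencil and count round that ring with me: it has five members, four carbons and one oxygen. Which atom has to leave? C2 carries O8 as a carbonyl group and is bonded in the ring to O3 and to C9. O3-C2 breaks and C2-C9 breaks, and then C2 departs with O8 as carbon monoxide, with C2-O8 rising to a triple bond. What stays behind? O3 ends as the carbonyl oxygen on C10, C6-C10 drops to a single bond, C9-C6 rises to a double bond, and C9 with O5 makes up the ketene end. The acetyl group stands on the aryl ring, outside the ring that reacts.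

Do the two bonds go at one pace? The forecaster reasoned that they would not. It reasoned that the lone pair of the ring oxygen would push O3-C2 apart and that growing conjugation toward the aryl ring would help, so that this bond would stretch furthest. The forecaster expected C2-C9 to be weak from dipole repulsion between two adjacent carbonyls. It judged that this bond would complete the carbon monoxide only once the oxygen side had moved on, so that it would stretch less. And how high would the climb be? The forecaster reasoned that a new pi system was all the step would offer for two broken bonds. It expected a barrier within thermal reach. It thought the remote acetyl group would neither help the process nor block it. It assumed the ring opening would be roughly thermoneutral. It concluded that the transition state would sit near the middle of the path.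

Now put the structures to the calculation, bond by bond. Start at the oxygen side of C2. The optimised reactant has O3-C2 at 1.39 Å at the reactant end of the path. Next comes O3-C2 at 2.07 Å at the transition state. The forecast of 1.95 Å for O3-C2 came out 0.12 Å too short, which counts as a hit. Now take the other ring bond, which has C2-C9 at 1.56 Å at the reactant end of the path. Then you reach C2-C9 at 2.07 Å at the transition state. The forecast of 1.68 Å for C2-C9 came out 0.39 Å too short.

A word on the yardstick for the next questions: the charges are IAO charges and the bond orders are of Wiberg's kind, in the IAO basis, at B3LYP-D3(BJ)/def2-SVP. How far have the two breaking bonds come? The calculation finds a bond order of 0.25 for O3-C2 at the transition state and a bond order of 0.37 for C2-C9. What of the fragment on its way out? There you can read a bond order of 2.39 for C2-O8. The ketene end shows a bond order of 1.44 for C9-C6 and a bond order of 1.95 for C9-O5. Back at C10 you find a bond order of 1.55 for O3-C10 and a bond order of 1.21 for C6-C10. Now set each breaking bond against its whole journey. O3-C2 has made 75% of its change in bond order, and C2-C9 has made 58% of its change in bond order. On average the two breaking bonds stand at 67% of their change in bond order. The blind forecast that the transition state would be central does not hold: the saddle point is late.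

What does the charge on the departing carbon do? In the optimised structures you read C2 with a charge of 0.47 e at the reactant end of the path, then C2 with a charge of 0.28 e at the transition state. Is there a hidden stop on the way? The path has a single stage, and along the path O3-C2 changes before C2-C9.

That leaves the height of the climb. The level is ωB97M-V/def2-TZVP//B3LYP-D3(BJ)/def2-SVP in the gas phase and the energies are given in electronic energy, unless something else is named; a barrier is counted from the minimum at the reactant end of the path. The calculation gives a 27.6 kcal/mol barrier in electronic energy above the minimum at the reactant end of the path at ωB97M-V/def2-TZVP//B3LYP-D3(BJ)/def2-SVP in the gas phase. The blind forecast of 33.0 kcal/mol for the barrier in electronic energy above the minimum at the reactant end of the path at ωB97M-V/def2-TZVP//B3LYP-D3(BJ)/def2-SVP in the gas phase came out 5.4 kcal/mol too high.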